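`Br[C@@H:1]1[CH:7]=[CH:5][O:3]1`

A: Four bonds are in play: O3-C1, O3-C5, C7-C1 and C5-C7, in `Br[C@@H:1]1[CH:7]=[CH:5][O:3]1>>Br/[CH:1]=[CH:7]\[CH:5]=[O:3]`. O3-C1 breaks. O3-C5 rises to a double bond. C7-C1 rises to a double bond. C5-C7 drops to a single bond.

B: Read me the left side as drawn. What is bonded to what?

A: `Br[C@@H:1]1[CH:7]=[CH:5][O:3]1` is a four-membered ring of three carbons and one oxygen. C1 bears the bromine and one hydrogen, and it is bonded to O3 and C7. It is the ring's one stereocentre. C5 and C7 share the ring's double bond, and O3 closes the ring through its bond to C5.

B: And the right side?

A: `[O:3]=[CH:5]/[CH:7]=[CH:1]\Br` is an open chain with no ring left. The bromine stays on C1. C1 and C7 share a double bond, C5 and C7 share a single bond, and C5 ends the chain as a carbonyl carbon with O3. O3 is now bonded to C5 alone. C1, C5 and C7 each carry one hydrogen on both sides of the arrow.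

B: What do we call the step?

A: The step drawn here, read from left to right, is a four-electron ring opening of a 2H-oxete.

B: On what footing do the energies and bond orders stand?

A: Energies are given in electronic energy at B3LYP-D3(BJ)/def2-SVP in the gas phase, unless something else is named, and a barrier is counted from the minimum at the reactant end of the path. Bond orders are Wiberg bond orders in the IAO basis.

B: Then take O3-C1, the bond that breaks. How long is it on the climb, and what is its bond order there?

A: 52% into the stretch of the path in which the bonds change, the electronic energy at B3LYP-D3(BJ)/def2-SVP in the gas phase stands at 28.7 kcal/mol above the minimum at the reactant end of the path; O3-C1 is 1.98 Å long (bond order 0.61).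

B: Where does the transition state lie?

A: The transition state lies at 62% of the stretch of the path in which the bonds change. Judged by how far the bond changes have come, the transition state is central.

B: How high is that transition state?

A: The climb comes out as a barrier in electronic energy above the minimum at the reactant end of the path at B3LYP-D3(BJ)/def2-SVP in the gas phase that comes to 30.3 kcal/mol. Beside it, the calculation has a barrier in electronic energy above the minimum at the reactant end of the path at ωB97M-V/def2-TZVP//B3LYP-D3(BJ)/def2-SVP in the gas phase that comes to 35.2 kcal/mol.

B: Does the path pass through an intermediate, or does it run in one stage?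

A: The path runs in one stage.

B: Now O3-C1 past the transition state. What length and bond order does it have there?

A: 78% into the stretch of the path in which the bonds change, the electronic energy at B3LYP-D3(BJ)/def2-SVP in the gas phase stands at 26.7 kcal/mol above the minimum at the reactant end of the path; O3-C1 is 2.16 Å long (bond order 0.29). The point at 78% of that stretch is not the path's end: its energy stands 53.1 kcal/mol above the minimum at the product end of the path. The step as a whole has a reaction energy of -26.4 kcal/mol in electronic energy between the minima at the two ends of the path at B3LYP-D3(BJ)/def2-SVP in the gas phase.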